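Groups as drawn, in `C[CH:7]([C:3]#N)[C:8](N)=[O:2]>>C/[CH:7]=[C:8](/N)[O:2][C:3]#N`: C7 carries a methyl group, one hydrogen, the cyano carbon C3 and the amide carbon C8; C8 carries an amino group and the carbonyl oxygen O2; C3 is triple-bonded to its nitrogen. Its class: steps of two public data sets, computed anew, in which bonds between the same elements form, break and change their order in the same pattern.

Notes for later, starting with the reactant, `C[CH:7]([C:3]#N)[C:8](N)=[O:2]`: a primary amide, a propanamide with a cyano group on the carbon next to the carbonyl carbon. It is open-chain. C7 has four different groups on it, and the drawing gives it no stereo mark.

The change involves four bonds among four atoms: C3, C7, C8 and O2. One bond forms, one breaks, and the other two change order. The hydrogen on C7 stays where it is, and so do the methyl group and both hydrogens of the amino group. The cyano group travels as one unit, its triple bond drawn the same on both sides of the arrow.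

Now the bonds by label. C7-C3 breaks and C3-O2 forms, which takes the cyano group from carbon to oxygen in the same step. C7-C8 rises to a double bond, and C8-O2 drops to a single bond. At the saddle point, the reacting atoms form a ring of four atoms.

The product, `C/[CH:7]=[C:8](/N)[O:2][C:3]#N`, is open-chain as well. The carbonyl group is gone: O2 is now a bridging oxygen between C8 and the cyano carbon C3, and C8 bears the amino group, O2 and its double bond to C7.

Barriers from the minimum at the reactant end of the path, in electronic energy, in the gas phase, on geometries optimised at B3LYP-D3(BJ)/def2-SVP. Between M06-2X/def2-TZVP and ωB97M-V/def2-TZVP this step's barrier moves by -0.2 kcal/mol: from 88.9 kcal/mol to 88.7 kcal/mol. That move has a median of -0.4 kcal/mol in its class (241 steps computed alike) and runs from -1.3 kcal/mol to +0.7 kcal/mol in eight of ten: this step lies inside that span. Between M06-2X/def2-TZVP and ωB97M-V/def2-TZVP the class's median move is small, -0.4 kcal/mol: on a next step of this class computed alike it is the allowance that counts: 1.1 kcal/mol around the barrier at M06-2X/def2-TZVP with the median added, as in eight of ten or more of these steps. This step's own sum, 88.5 kcal/mol, misses its barrier at ωB97M-V/def2-TZVP by 0.2 kcal/mol: within the allowance; without the median added the miss is 0.2 kcal/mol; this step is one of the 241 steps counted.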